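What sits on the reacting atoms? Look at `[CH:1]#[N+:2][NH-:7].Fc1c(F)c(F)c([C:6]#[CH:4])c(F)c1F>>Fc1c(F)c(F)c(-[c:6]2[cH:1][n:2][nH:7][cH:4]2)c(F)c1F` and at `[CH:1]#[N+:2][NH-:7].c1coc([C:6]#[CH:4])n1>>c1coc(-[c:6]2[cH:1][n:2][nH:7][cH:4]2)n1`. Both start from `[CH:1]#[N+:2][NH-:7]`, with C1 and N7 at its two ends. In both drawings C1-C6 forms and N7-C4 forms, and the new ring of the product has five atoms. C4 carries a hydrogen and C6 carries the group that varies. The pentafluorophenyl group has fluorine on both ring carbons next to its point of attachment. The oxazol-2-yl group is attached through the ring carbon between oxygen and nitrogen. The one change therefore stands directly on an atom that gains a bond.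

What could such a change do? The forecaster reasoned that the acceptor orbital of the alkyne and the charge at C6 and the approach of C1 would decide the matter. To the forecaster the two ortho fluorines would obstruct the path of C1 to C6. The forecaster thought the oxazol-2-yl group would stay conjugated and stabilise the charge at C6. The forecaster expected the oxazol-2-yl alkyne to have the lower barrier and put a figure on the gap.

The level is ωB97M-V/def2-TZVP//B3LYP-D3(BJ)/def2-SVP in the gas phase, the energies are given in electronic energy and a barrier is counted from the separated molecules, unless something else is named. The blind forecast that the oxazol-2-yl member would have the lower barrier holds: the barrier in electronic energy above the separated molecules at ωB97M-V/def2-TZVP//B3LYP-D3(BJ)/def2-SVP in the gas phase for the pentafluorophenyl member, 8.0 kcal/mol, is higher than that for the oxazol-2-yl member, 4.8 kcal/mol. The blind forecast of 1.5 kcal/mol for the gap by which the oxazol-2-yl member would lie below the other, both barriers taken in electronic energy above the separated molecules at ωB97M-V/def2-TZVP//B3LYP-D3(BJ)/def2-SVP in the gas phase, came out 1.7 kcal/mol too small, which counts as a hit. With the group on C6 exchanged, the barrier in electronic energy above the separated molecules at ωB97M-V/def2-TZVP//B3LYP-D3(BJ)/def2-SVP in the gas phase of the oxazol-2-yl member lies 3.2 kcal/mol below that of the pentafluorophenyl member.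

What has to be known next is what each transition state looks like. By bond order is meant the Wiberg bond order in the IAO basis, by charge the IAO charge, at B3LYP-D3(BJ)/def2-SVP. The bond to ask about is C1-C6, at the carbon that bears the group, and then N7-C4. The two members are about the same in the share of its change in bond order that C1-C6 has made, the share of its change in bond order that N7-C4 has made, the charge on C6 and the charge on C4, all at the transition state. How do the two bonds stand to each other within one member? N7-C4 and C1-C6 are about equally far along at the transition state of the pentafluorophenyl member, and C1-C6 and N7-C4 are about equally far along at the transition state of the oxazol-2-yl member. And where on the path does the saddle point lie? The transition state is early in both members.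

Does any atom tell the two members apart? N7 is the atom to inspect, at the end of the bond away from the group. The charge on N7 at the transition state of the oxazol-2-yl member, -0.37 e, is more negative than that at the transition state of the pentafluorophenyl member, -0.34 e.

Where does each step end? The reaction energy in electronic energy between the separate, relaxed molecules of the two sides at ωB97M-V/def2-TZVP//B3LYP-D3(BJ)/def2-SVP in the gas phase for the pentafluorophenyl member, -113.3 kcal/mol, is higher than that for the oxazol-2-yl member, -117.0 kcal/mol.

One more check remains, on the method that supplied the geometries. What does it give for the two barriers? The barrier in electronic energy above the separated molecules at B3LYP-D3(BJ)/def2-SVP in the gas phase for the oxazol-2-yl member, 2.4 kcal/mol, is lower than that for the pentafluorophenyl member, 5.2 kcal/mol.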